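`COC(=O)OC[N:2]1[C:3](=O)[N:6](COC(=O)OC)[C:9]1=O`

A: Each ring nitrogen, N2 and N6, bears a methoxycarbonyloxymethyl group, and each ring carbon, C3 and C9, bears a carbonyl oxygen. The drawn molecule has a four-membered ring, with nitrogen and carbon in turn. The step as drawn is `COC(=O)OC[N:2]1[C:3](=O)[N:6](COC(=O)OC)[C:9]1=O>>COC(=O)OC[N:2]=[C:3]=O.COC(=O)OC[N:6]=[C:9]=O`.

B: What changes?

A: As drawn, from left to right, this step is an uncatalysed gas-phase cycloreversion of an isocyanate dimer (a 1,3-diazetidine-2,4-dione). N2-C9 and C3-N6 break, while N2-C3 and N6-C9 each rise to a double bond.

B: What would one expect for the barrier from the structures alone?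

A: The forecaster reasoned that a synchronous planar path should be disfavoured. It expected the two breaking bonds to lengthen unevenly, with charge on one nitrogen spreading into the neighbouring carbonyl. It thought this would keep the barrier under that of a simple homolysis. The forecaster reasoned that the breaking bonds were ordinary amide-like single bonds and that only part of the cumulene would be in place at the saddle.

B: And what would one expect for the end of the step?

A: The forecaster reasoned that each isocyanate group would gain a new pi bond and that opening the four-membered ring would give energy back. It reasoned that dimerisation would run downhill, so that the two fragments should lie above the ring in pure electronic energy. It thought that the pull of the side-chain oxygen on the ring nitrogens would keep that cost down.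

B: Now the calculation. On what terms, and how high is the saddle point?

A: The level is ωB97M-V/def2-TZVP//B3LYP-D3(BJ)/def2-SVP in the gas phase and the energies are given in electronic energy, unless something else is named; a barrier is counted from the reactant at its lowest located minimum. The calculation gives a barrier of 36.4 kcal/mol in electronic energy above the reactant at its lowest located minimum at ωB97M-V/def2-TZVP//B3LYP-D3(BJ)/def2-SVP in the gas phase. The blind forecast of 40.0 kcal/mol for the barrier in electronic energy above the reactant at its lowest located minimum at ωB97M-V/def2-TZVP//B3LYP-D3(BJ)/def2-SVP in the gas phase was 3.6 kcal/mol too high.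

B: What do other levels give on the same structures?

A: Keeping the structures of the saddle point and of the minima on both sides as B3LYP-D3(BJ)/def2-SVP gave them, the barrier in electronic energy above the reactant at its lowest located minimum in the gas phase is 36.4 kcal/mol at B3LYP-D3(BJ)/def2-SVP, 31.7 kcal/mol at B3LYP-D3(BJ)/def2-TZVP, 35.7 kcal/mol at M06-2X/6-311+G(d,p), 39.1 kcal/mol at ωB97X-D/6-311+G(d,p) and 36.4 kcal/mol at ωB97M-V/def2-TZVP.

B: And how far does each move it from the level that made the geometries?

A: One change comes first: in electronic energy in the gas phase, the change from B3LYP-D3(BJ)/def2-SVP to B3LYP-D3(BJ)/def2-TZVP//B3LYP-D3(BJ)/def2-SVP lowers the barrier, counted from the reactant at its lowest located minimum, by 4.7 kcal/mol. Next, in electronic energy in the gas phase, the change from B3LYP-D3(BJ)/def2-SVP to M06-2X/6-311+G(d,p)//B3LYP-D3(BJ)/def2-SVP moves the barrier, counted from the reactant at its lowest located minimum, by 0.7 kcal/mol, which counts as about the same. Lastly, in electronic energy in the gas phase, the change from B3LYP-D3(BJ)/def2-SVP to ωB97X-D/6-311+G(d,p)//B3LYP-D3(BJ)/def2-SVP raises the barrier, counted from the reactant at its lowest located minimum, by 2.7 kcal/mol.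

B: Where does the step lead?

A: The path ends at a reaction energy in electronic energy between the minima at the two ends of the path at ωB97M-V/def2-TZVP//B3LYP-D3(BJ)/def2-SVP in the gas phase that comes to 7.0 kcal/mol. The path also carries a reaction energy in electronic energy between the minima at the two ends of the path at B3LYP-D3(BJ)/def2-SVP in the gas phase that comes to 6.3 kcal/mol. The two sides show a reaction energy in electronic energy between the separate, relaxed molecules of the two sides at ωB97M-V/def2-TZVP//B3LYP-D3(BJ)/def2-SVP in the gas phase that comes to 13.9 kcal/mol. The blind forecast of 18.0 kcal/mol for the reaction energy in electronic energy between the separate, relaxed molecules of the two sides at ωB97M-V/def2-TZVP//B3LYP-D3(BJ)/def2-SVP in the gas phase was 4.1 kcal/mol too high.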